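Let us start with what is drawn. In `Cc1c[c:9]([O:10][CH2:4][CH:3]=[CH2:11])[cH:2][cH:6][cH:1]1` the ring carbon C9 carries the ether oxygen O10, and O10 carries the allyl chain through the methylene carbon C4. Next to C9 sits C2, a ring carbon with one hydrogen. The methyl group stands on the other side of C9, away from C2. In the product `CC1=C[C:9](=[O:10])[C@H:2]([CH2:11][CH:3]=[CH2:4])[CH:6]=[CH:1]1` the chain hangs on C2. So C2-C11 forms and O10-C4 breaks, and the six reacting atoms close a ring at the saddle point, in the boat shape.

What would we guess from the structures alone? The forecaster reasoned that the ring gives up its special stabilization as C2 is attacked, so the climb should exceed that of an open-chain shift. It expected the boat arrangement to cost something on top. It thought the methyl group would change nothing much. For the reaction energy, the forecaster argued that the new carbon-carbon bond and the carbonyl group would outweigh what is lost, and that the dienone should still end up below the ether.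

Now we need a convention: unless something else is named, an energy here is an electronic energy at ωB97M-V/def2-TZVP on geometries from B3LYP-D3(BJ)/def2-SVP in the gas phase, and a barrier is counted from the reactant at its lowest located minimum. The calculation gives a barrier of 44.7 kcal/mol in electronic energy above the reactant at its lowest located minimum at ωB97M-V/def2-TZVP//B3LYP-D3(BJ)/def2-SVP in the gas phase. On the height, the blind forecast of 36.0 kcal/mol for the barrier in electronic energy above the reactant at its lowest located minimum at ωB97M-V/def2-TZVP//B3LYP-D3(BJ)/def2-SVP in the gas phase came out 8.7 kcal/mol too low. On the balance of the two sides, the blind forecast of -5.0 kcal/mol for the reaction energy in electronic energy between the separate, relaxed molecules of the two sides at ωB97M-V/def2-TZVP//B3LYP-D3(BJ)/def2-SVP in the gas phase came out 12.3 kcal/mol too low.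

That is one reading of the saddle point, and we walk through the other kinds of energy. Zero-point energy is the vibrational energy that a molecule keeps even in its lowest vibrational state. According to the calculation, going from electronic energy to electronic energy with zero-point energy lowers the barrier by 1.7 kcal/mol. For the next kind, going from electronic energy to enthalpy lowers the barrier by 2.0 kcal/mol. With the harmonic treatment, going from electronic energy to free energy (harmonic, 1 atm) moves the barrier by 0.3 kcal/mol, which counts as about the same. Treating the low modes differently, the calculation gives a barrier of 43.6 kcal/mol in free energy (low modes after Grimme, 1 atm) above the reactant at its lowest located minimum at ωB97M-V/def2-TZVP//B3LYP-D3(BJ)/def2-SVP in the gas phase. At the other standard state it gives a barrier of 43.6 kcal/mol in free energy (low modes after Grimme, 1 M) above the reactant at its lowest located minimum at ωB97M-V/def2-TZVP//B3LYP-D3(BJ)/def2-SVP in the gas phase.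

Finally, from where do we count? Taking the other starting point, the calculation gives a barrier of 44.1 kcal/mol in electronic energy above the minimum at the reactant end of the path at ωB97M-V/def2-TZVP//B3LYP-D3(BJ)/def2-SVP in the gas phase.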